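`COC(=O)c1ccc([C@:1]2(C)[CH2:2][C:7](=O)[O:4]2)cc1>>COC(=O)c1ccc([C:1](C)=[CH2:2])cc1.O=[C:7]=[O:4]`

`CCC[C@@:1]1(C)[CH2:2][C:7](=O)[O:4]1>>CCC[C:1](C)=[CH2:2].O=[C:7]=[O:4]`

As drawn, from left to right, either reaction is a loss of carbon dioxide from a beta-lactone ([2+2] cycloreversion to an alkene).

What stays the same in both reactions is the core: a four-membered lactone ring made of one oxygen, one carbonyl carbon, one methylene and one quaternary carbon. Going round that ring, C1 is the quaternary carbon and carries a methyl group in both molecules, C2 is the methylene, C7 is the carbonyl carbon, and O4 is the ring oxygen joining C7 to C1. In both reactions the ring comes apart at two bonds: C2-C7 breaks and C1-O4 breaks. C2-C1 rises to a double bond, and O4-C7 rises to a double bond. The one group that changes sits directly on C1, a reacting atom and an end of the breaking C1-O4 bond. In the 4-(methoxycarbonyl)phenyl member that group is a benzene ring bonded to C1, with a methyl ester at the para position, further off from the reacting atoms. In the propyl member it is a straight chain of three carbons, bonded to C1 through its end carbon. Each member's alkene keeps its own group and the methyl on C1, with C2 as the terminal methylene. The second product, carbon dioxide, is the same in both: C7, O4 and the carbonyl oxygen.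

Either member's barrier starts from the reactant at its lowest located minimum; a gap is called only where it is larger than 1.0 kcal/mol; all barriers here are electronic energies from one level, B3LYP-D3(BJ)/def2-SVP; one set of geometries, from the gas phase, serves both media.

The barriers in the gas phase are 32.5 kcal/mol for the 4-(methoxycarbonyl)phenyl member and 33.5 kcal/mol for the propyl member, a gap of 1.0 kcal/mol: too close to call.

The 4-(methoxycarbonyl)phenyl member comes to a barrier of 29.8 kcal/mol in a conductor-like polarizable continuum model of toluene, the propyl member to one of 31.1 kcal/mol, a gap of 1.3 kcal/mol with the 4-(methoxycarbonyl)phenyl member as the lower.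

The change from the gas phase to the conductor-like model of toluene moves the 4-(methoxycarbonyl)phenyl member's barrier by -2.7 kcal/mol and the propyl member's by -2.4 kcal/mol: the gap (the propyl member's barrier less the 4-(methoxycarbonyl)phenyl member's) goes from +1.0 kcal/mol to +1.3 kcal/mol and so moves by 0.3 kcal/mol.

Taking the counted pairs of the class together, 196 pairs of 106 reactions, the median size of a barrier's move is 2.2 kcal/mol, that of a gap's move 0.8 kcal/mol; 1.6 kcal/mol or less is the move of eight gaps in ten; taken over the 151 pairs whose gap is called in the gas phase: the same order in the conductor-like model of toluene in 145, the other order in none, too close to call in 6; this pair is one of those counted.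

For a further pair of this class, what the gap is in the gas phase serves as the estimate in the conductor-like model of toluene, and eight of ten stay within 1.6 kcal/mol of that; a barrier by itself moves by 2.2 kcal/mol in the median, at least twice as far as a gap (0.8 kcal/mol); how true the continuum model is lies outside these numbers.

This pair's own move of the gap, 0.3 kcal/mol, lies within the 1.6 kcal/mol that covers eight cases of ten; in the gas phase the two are too close to call; in the conductor-like model of toluene the 4-(methoxycarbonyl)phenyl member has the lower barrier.

How often such an estimate holds was counted on some computed cases of the class; for further cases it may hold less often.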